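In `C[C:6]([CH:9]=[CH2:1])=[CH2:2].c1ccc([CH:8]=[S:5])cc1>>C[C:6]1=[CH:9][CH2:1][S:5][C@H:8](c2ccccc2)[CH2:2]1`, C2-C8 forms and C1-S5 forms, two new bonds that close the ring. C8-S5 drops to a single bond. C6-C9 rises to a double bond, and C2-C6 and C9-C1 drop to single bonds. The phenyl group stays on C8 and the methyl group on C6. As drawn, from left to right, this step is a hetero-Diels-Alder reaction of a diene with a thiocarbonyl compound. At the saddle point the reacting atoms form a ring of six atoms, and the shape is exo.

What number stands for the barrier of this saddle point, in which kind of energy, and counted from which zero? The level is ωB97M-V/def2-TZVP//B3LYP-D3(BJ)/def2-SVP in the gas phase, the energies are given in electronic energy and a barrier is counted from the separated molecules, unless something else is named. On that convention the calculation arrives at a barrier that comes to 10.4 kcal/mol above the separated molecules, in electronic energy at ωB97M-V/def2-TZVP//B3LYP-D3(BJ)/def2-SVP in the gas phase.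

What happens to this number once the vibrations enter? Zero-point energy is the first term to come in, and the saddle point then stands at a barrier that comes to 11.5 kcal/mol above the separated molecules, in electronic energy with zero-point energy at ωB97M-V/def2-TZVP//B3LYP-D3(BJ)/def2-SVP in the gas phase. Enthalpy is the next kind, with a barrier that comes to 11.1 kcal/mol above the separated molecules, in enthalpy at ωB97M-V/def2-TZVP//B3LYP-D3(BJ)/def2-SVP in the gas phase.

And the free energy? This is the quantity that enters the rate of a step: the difference between the transition state and the starting point, with the thermal motion of both included. The harmonic treatment yields a barrier that comes to 24.0 kcal/mol above the separated molecules, in free energy (harmonic, 1 atm) at ωB97M-V/def2-TZVP//B3LYP-D3(BJ)/def2-SVP in the gas phase. Treating the low modes after Grimme yields a barrier that comes to 25.0 kcal/mol above the separated molecules, in free energy (low modes after Grimme, 1 atm) at ωB97M-V/def2-TZVP//B3LYP-D3(BJ)/def2-SVP in the gas phase.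

What does the standard state do to these two values? For the harmonic treatment, the change of standard state brings a barrier that comes to 22.2 kcal/mol above the separated molecules, in free energy (harmonic, 1 M) at ωB97M-V/def2-TZVP//B3LYP-D3(BJ)/def2-SVP in the gas phase. For the low modes after Grimme, it brings a barrier that comes to 23.1 kcal/mol above the separated molecules, in free energy (low modes after Grimme, 1 M) at ωB97M-V/def2-TZVP//B3LYP-D3(BJ)/def2-SVP in the gas phase.

From where is the barrier counted? Up to here the zero has been the separated molecules. The two partners also form a complex, the minimum at the reactant end of the path, and that minimum is a starting point of its own. Taken as the zero, this complex yields a barrier that comes to 12.8 kcal/mol above the complex of the two partners, in electronic energy at ωB97M-V/def2-TZVP//B3LYP-D3(BJ)/def2-SVP in the gas phase. The same zero, in free energy, yields a barrier that comes to 15.9 kcal/mol above the complex of the two partners, in free energy (harmonic, 1 M) at ωB97M-V/def2-TZVP//B3LYP-D3(BJ)/def2-SVP in the gas phase.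

Where does the step lead? The path ends in the ring of `CC1=CCS[C@H](c2ccccc2)C1`. The step has a -34.8 kcal/mol reaction energy between the minima at the two ends of the path, in electronic energy at ωB97M-V/def2-TZVP//B3LYP-D3(BJ)/def2-SVP in the gas phase. The step also shows a -29.4 kcal/mol reaction energy between the minima at the two ends of the path, in electronic energy at B3LYP-D3(BJ)/def2-SVP in the gas phase.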